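The bonds to be made and broken stand in the drawn reaction `N#CCC[CH2:6][c:4]1[n:8][o:9][c:2](=O)[o:1]1>>N#CCC[CH2:6][N:8]=[C:4]=[O:1].O=[C:2]=[O:9]`: C6-N8 forms, while C6-C4, N8-O9 and C2-O1 break. The reactant is a neutral five-membered ring holding two oxygens and one nitrogen, and it carries an open chain that ends in a cyano group. Its ring atoms run in the order C4, N8, O9, C2, O1, with O1 closing back onto C4. C2 sits between the ring oxygens O9 and O1 and carries a carbonyl oxygen outside the ring. C4 stands between N8 and O1 and bears the chain through the methylene carbon C6, the one reacting atom outside the ring. Two further methylene groups separate C6 from the cyano group. The reaction gives two molecules. One is an isocyanate: N8 now bears C6 and is double-bonded to C4, and C4-O1 rises to a double bond. The other is carbon dioxide, in which C2 bears O9 and the former carbonyl oxygen, and O9-C2 rises to a double bond.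

For this reaction's class there is a card (a summary in numbers, counted over reactions of one class), made from 49 reactions that we computed ourselves; as drawn, each is a loss of carbon dioxide from a dioxazolone to an isocyanate (the Lossen type); they all start from a 1,4,2-dioxazol-5-one whose position 3 is bound to a CH2 group. Measured from the minimum at the reactant end of the path, every barrier here is an electronic energy at ωB97M-V/def2-TZVP//B3LYP-D3(BJ)/def2-SVP in the gas phase. From 41.4 kcal/mol to 42.7 kcal/mol run the middle eight tenths of the card's barriers; the median of all is 41.9 kcal/mol. Estimating each member by the median of all the others gives a mean absolute error of 0.4 kcal/mol, and 100% of the members come out within two kcal/mol. Without this reaction in the count the card's median, its estimate, is 41.9 kcal/mol. 41.9 kcal/mol is the barrier from this reaction's own calculation. This barrier lies inside the span in which eight of ten of the card's barriers lie. The estimate came out exactly right, to the tenth; the card's mean error is 0.4 kcal/mol. At the saddle point, C6-N8: between 2.20 Å and 2.24 Å in eight of ten of the card's reactions, 2.21 Å by the card's estimate, 2.20 Å in the calculation; C6-C4: between 1.56 Å and 1.58 Å in eight of ten of the card's reactions, 1.57 Å by the card's estimate, 1.56 Å in the calculation; N8-O9: between 1.91 Å and 1.94 Å in eight of ten of the card's reactions, 1.93 Å by the card's estimate, 1.92 Å in the calculation; C2-O1: between 2.15 Å and 2.24 Å in eight of ten of the card's reactions, 2.19 Å by the card's estimate, 2.25 Å in the calculation.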